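Two bonds have to be made in `Cl[C:2]([CH:3]=[CH2:9])=[CH2:7].c1coc([C:4](c2ccco2)=[S:6])c1>>Cl[C:2]1=[CH:3][CH2:9][S:6][C:4](c2ccco2)(c2ccco2)[CH2:7]1`: C7-C4 and C9-S6. Nothing has to be broken outright. C7 and C9 are the two methylene ends of the diene `[CH2:9]=[CH:3][C:2](=[CH2:7])Cl`, whose chlorine stands on C2. C4 and S6 are the carbon and the sulfur of the thiocarbonyl group in `[S:6]=[C:4](c1ccco1)c1ccco1`, and C4 also carries two furyl rings. In the drawn product C4-S6 drops to a single bond, C7-C2 drops to a single bond and C3-C9 drops to a single bond, while C2-C3 rises to a double bond. A six-membered ring closes, with sulfur as its one heteroatom and chlorine still on C2.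

The step drawn here, read from left to right, is a hetero-Diels-Alder reaction of a diene with a thiocarbonyl compound.

The saddle point and the minima on both sides were optimised at B3LYP-D3(BJ)/def2-SVP. Two questions are open. How high is the barrier at that level? And how far does the number differ when other levels are applied as single points to those structures?

The setting, unless another is named: electronic energy, B3LYP-D3(BJ)/def2-SVP, the gas phase, with a barrier measured from the separated molecules.

The calculation finds a 6.7 kcal/mol barrier at B3LYP-D3(BJ)/def2-SVP in the gas phase, in electronic energy, above the separated molecules. For the step as a whole there is a -29.4 kcal/mol reaction energy at B3LYP-D3(BJ)/def2-SVP in the gas phase, in electronic energy, between the separate, relaxed molecules of the two sides.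

The first of the single points yields a 20.4 kcal/mol barrier at B3LYP/def2-SVP//B3LYP-D3(BJ)/def2-SVP in the gas phase, in electronic energy, above the separated molecules. The overall step comes out with a -18.5 kcal/mol reaction energy at B3LYP/def2-SVP//B3LYP-D3(BJ)/def2-SVP in the gas phase, in electronic energy, between the separate, relaxed molecules of the two sides. Against the geometry's own level, from B3LYP-D3(BJ)/def2-SVP to B3LYP/def2-SVP//B3LYP-D3(BJ)/def2-SVP the barrier, counted from the separated molecules, rises by 13.7 kcal/mol; both barriers are in electronic energy in the gas phase.

With a change of basis set, the step now has a 22.1 kcal/mol barrier at B3LYP/6-31G(d)//B3LYP-D3(BJ)/def2-SVP in the gas phase, in electronic energy, above the separated molecules. Its overall energy change appears as a -17.1 kcal/mol reaction energy at B3LYP/6-31G(d)//B3LYP-D3(BJ)/def2-SVP in the gas phase, in electronic energy, between the separate, relaxed molecules of the two sides. For the shift, from B3LYP-D3(BJ)/def2-SVP to B3LYP/6-31G(d)//B3LYP-D3(BJ)/def2-SVP the barrier, counted from the separated molecules, rises by 15.4 kcal/mol; both barriers are in electronic energy in the gas phase.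

What do the structures give with a different functional? The saddle point there stands at a 10.9 kcal/mol barrier at M06-2X/6-31G(d)//B3LYP-D3(BJ)/def2-SVP in the gas phase, in electronic energy, above the separated molecules. The overall step carries a -35.8 kcal/mol reaction energy at M06-2X/6-31G(d)//B3LYP-D3(BJ)/def2-SVP in the gas phase, in electronic energy, between the separate, relaxed molecules of the two sides. Here, from B3LYP-D3(BJ)/def2-SVP to M06-2X/6-31G(d)//B3LYP-D3(BJ)/def2-SVP the barrier, counted from the separated molecules, rises by 4.2 kcal/mol; both barriers are in electronic energy in the gas phase.

The last of the single points assigns the step a 12.1 kcal/mol barrier at M06-2X/def2-TZVP//B3LYP-D3(BJ)/def2-SVP in the gas phase, in electronic energy, above the separated molecules. The two sides of the reaction are separated by a -32.8 kcal/mol reaction energy at M06-2X/def2-TZVP//B3LYP-D3(BJ)/def2-SVP in the gas phase, in electronic energy, between the separate, relaxed molecules of the two sides. In this case, from B3LYP-D3(BJ)/def2-SVP to M06-2X/def2-TZVP//B3LYP-D3(BJ)/def2-SVP the barrier, counted from the separated molecules, rises by 5.4 kcal/mol; both barriers are in electronic energy in the gas phase.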